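Look first at what the forecaster had in front of it: the two structures, the list of bonds that change, the level, the medium and the question asked. It had nothing from the calculation itself, neither an energy nor a length. So you stand where it stood. Here is the reaction as drawn: `C[C-:3]=[NH2+:9].CNC[CH3:8]>>CNC[CH2:8][CH:3](C)[NH2:9]`. Partner A is `C[C-:3]=[NH2+:9]`, which bears C3 and N9, and partner B is `[CH3:8]CNC`, which bears H8 and C8.

Read the drawing with me. C8 is the end carbon of the ethyl group in partner B, and H8 is one of its hydrogens. C3 carries a methyl group and N9. What has to change? C3-H8 and C3-C8 form, C8-H8 breaks, and C3-N9 drops to a single bond. Both H8 and C8 end up on C3, which becomes a carbon with four different neighbours.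

What did the forecaster make of this? The forecaster pictured partner A as a carbene with an empty orbital fed by N9. It reasoned that this feeding would fill the orbital that must accept H8. It expected C3 to be sluggish toward C8-H8, and it expected that to raise the barrier. It thought the amine of partner B and the close contact in the complex would bring the barrier down somewhat. The forecaster reasoned that so stabilised a carbene would need to distort a long way toward the product before the new bonds paid back. The forecaster concluded that the transition state should be late. It expected C8-H8 to be stretched by then and C3-H8 to be already short. From all this it guessed a figure for the barrier and a length for each of these two bonds.

Now open the calculation. What kind of path does it trace? The path runs in one stage, and the saddle point carries a single imaginary frequency of 1066i cm-1. Which motion is that? Of the stretching of the three forming and breaking bonds in the imaginary mode, C8-H8 makes up 81%, and of the stretching of the three forming and breaking bonds in the imaginary mode, C3-H8 makes up 18%.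

Take the new bond to H8, where you can compare C3-H8 measuring 1.11 Å at the product end of the path with C3-H8 measuring 1.20 Å at the transition state. The forecast of 1.30 Å for C3-H8 came out 0.10 Å too long, which counts as a hit. For the bond that H8 leaves, set C8-H8 measuring 1.10 Å at the reactant end of the path beside C8-H8 measuring 1.52 Å at the transition state. The forecast of 1.40 Å for C8-H8 came out 0.12 Å too short. And the new carbon-carbon contact? The optimised structure has C3-C8 measuring 2.40 Å, and then comes C3-C8 measuring 1.55 Å at the product end of the path.

For the next question you need a convention: the bond orders are of Wiberg's kind, in the IAO basis and the charges are IAO charges, at B3LYP-D3(BJ)/def2-SVP. The three bonds carry a C3-H8 bond order of 0.66 at the transition state, a C3-C8 bond order of 0.48 and a C8-H8 bond order of 0.28. The link from C3 to nitrogen carries a C3-N9 bond order of 1.36. How far has each bond come? C3-H8 has covered 70% of the way to its product bond order, and C3-C8 has covered 48% of the way to its product bond order. C8-H8 has covered 71% of the way to its product bond order. The three forming and breaking bonds have made 63% of their change in bond order on average. On the place of the saddle along the path, the blind forecast that the transition state would be late holds: the transition state is late.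

Now the energies, and the convention for those: unless something else is named, an energy here is an electronic energy at ωB97M-V/def2-TZVP on geometries from B3LYP-D3(BJ)/def2-SVP in the gas phase, and a barrier is counted from the complex of the two partners. Over the whole step the calculation has a -44.3 kcal/mol reaction energy in electronic energy between the minima at the two ends of the path at ωB97M-V/def2-TZVP//B3LYP-D3(BJ)/def2-SVP in the gas phase. What do the partners pay to reach that shape, and what do they get back? The 7.8 kcal/mol of electronic energy to distort partner A, the 35.9 kcal/mol of electronic energy to distort partner B and the electronic interaction energy of -22.1 kcal/mol between them add up to the barrier of 21.6 kcal/mol in electronic energy above the separated molecules at B3LYP-D3(BJ)/def2-SVP in the gas phase. For the climb you came for, the answer is a barrier in electronic energy above the complex of the two partners at ωB97M-V/def2-TZVP//B3LYP-D3(BJ)/def2-SVP in the gas phase that comes to 37.8 kcal/mol. The blind forecast of 24.0 kcal/mol for the barrier in electronic energy above the complex of the two partners at ωB97M-V/def2-TZVP//B3LYP-D3(BJ)/def2-SVP in the gas phase came out 13.8 kcal/mol too low.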